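What sits on the reacting atoms? In `C[C:7](C)=[CH:3]N` the carbon C7 bears two methyl groups and is double-bonded to C3, and C3 bears one hydrogen and an amino group. In `C=[CH:6][NH2:1]` the amino nitrogen N1 is bonded to the vinyl carbon C6, which is double-bonded to a methylene end.

Which bonds have to change? Set beside the product `C=[CH:6][C@H:3](N)[C:7](C)(C)[NH2:1]`, the reactants show what is needed. C3-C6 forms, C7-N1 forms, and N1-C6 breaks. C7-C3 drops to a single bond. The vinyl group and the amino group of one reactant are thus placed on the two carbons of the other reactant's double bond, and the four reacting atoms form a ring of four atoms at the transition state.

What would one expect from the drawings alone? The forecaster reasoned that a strong bond from an unsaturated carbon to nitrogen has to give while two new bonds form in a small ring with an unfavourable orbital arrangement. With no catalyst and no strongly polarising group, it expected a very high barrier, and it thought that the amino donors would ease charge separation only to some degree. The forecaster pictured the vinyl carbon using its pi system, so that the contact to C3 could tighten. It expected the amino group to find the carbon with two methyl groups harder to reach, so that the new bond to nitrogen would stay long. The carbon-carbon bond was thought to be the one further along at the saddle point.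

The RGD1 data set reports no path followed from this saddle point at a DFT level; it assigned the saddle point to this reaction with a trained classifier. The saddle point and the energies are the set's: electronic energies at B3LYP-D3/TZVP in the gas phase, each side as the set optimised it, each molecule on its own. Ours, at B3LYP-D3(BJ)/def2-SVP on the set's geometries, are the bond orders (Wiberg, IAO basis) and the IAO charges.

How long are the three bonds at the saddle point? The optimised structure has C3-C6 at 1.76 Å and C7-N1 at 1.90 Å and N1-C6 at 1.51 Å at the transition state. For the new carbon-carbon bond, the forecast of 1.85 Å for C3-C6 came out 0.09 Å too long, which counts as a hit. On the nitrogen side, the forecast of 2.40 Å for C7-N1 came out 0.50 Å too long.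

How far has each bond come? In shares of the change in bond order, C3-C6 stands at 67% of its change in bond order, and C7-N1 stands at 50% of its change in bond order. The blind forecast that C3-C6 would be further along than C7-N1 at the transition state holds: C3-C6 is further along than C7-N1 at the transition state. The breaking bond is a separate matter: N1-C6 stands at 22% of its change in bond order at the transition state. Over all three, the three forming and breaking bonds have made 46% of their change in bond order on average, and the transition state is central.

How high is the climb? The calculation finds a barrier above the separate reactants that comes to 60.0 kcal/mol. The blind forecast of 88.0 kcal/mol for the barrier came out 28.0 kcal/mol too high.

How do the two sides compare? The step has a reaction energy of -12.7 kcal/mol. The way back faces a 72.7 kcal/mol reverse barrier above the product.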